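Take the reaction as drawn, `COC(=O)[c:8]1[n:10][n:2][cH:9][n:5][n:6]1.c1cncc([C:4]#[CH:7])c1>>COC(=O)[C@@:8]12[N:10]=[N:2][C@@H:9]([N:5]=[N:6]1)[CH:7]=[C:4]2c1cccnc1`, and look at what sits on the atoms that react. The step drawn here, read from left to right, is a Diels-Alder reaction of an azine with an alkyne.

What sits on the azine? It is a tetrazine, a six-membered ring of C8, N10, N2, C9, N5 and N6. C8 carries a methyl ester group and C9 carries a hydrogen, and on each side of the ring two nitrogen atoms separate these two carbons: N10 and N2 on one side, N6 and N5 on the other. What sits on the alkyne? Its internal carbon, C4, carries a pyridine ring, and its terminal carbon, C7, carries a hydrogen.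

Which new bonds do you draw? Two bonds form: C8-C4 joins the ester-bearing carbon to the pyridine-bearing carbon, and C9-C7 joins the two carbons that carry hydrogen. What happens to the bonds of the azine ring? C8-N6, C8-N10, N5-C9 and N2-C9 each drop to a single bond, while N6-N5 and N10-N2 each rise to a double bond. In the alkyne, C4-C7 goes from a triple bond to a double bond.

What is new in the product? You now have a bicyclic molecule with C8 and C9 as bridgeheads, linked by three bridges of two atoms each: N10 and N2, N6 and N5, C4 and C7. Each bridgehead has three ring neighbours and its original group, the ester group at C8 and the hydrogen at C9.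

Geometries from B3LYP-D3(BJ)/def2-SVP; on them electronic energies in the gas phase, barriers from the separated molecules. 6.5 kcal/mol at B3LYP-D3(BJ)/def2-SVP, 10.4 kcal/mol at B3LYP-D3(BJ)/def2-TZVP: this step's barrier moves by +3.9 kcal/mol between the two. In its class, 182 steps computed alike, the same change comes to +3.0 kcal/mol in the median and to between +2.5 kcal/mol and +4.0 kcal/mol in eight of ten: this step lies inside that span. Take what B3LYP-D3(BJ)/def2-SVP gives for the barrier of a next step computed alike, add the class's median, and the result estimates the B3LYP-D3(BJ)/def2-TZVP barrier within an allowance of 1.0 kcal/mol: for eight of ten or more of the counted steps the allowance was enough. Before anything is added, this step's two barriers stand 3.9 kcal/mol apart; the sum with the median is 9.5 kcal/mol, 0.9 kcal/mol the distance left: within the allowance. The 182 steps counted include this step.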